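The two dienes differ in one group. `[CH2:5]=[CH:9]/[CH:2]=[CH:1]/F` carries a fluoro group on C1, `[CH2:5]=[CH:9]/[CH:2]=[CH:1]/C` carries a methyl group on that same atom, and each meets the same partner, `O=C1[CH:8]=[CH:3]C(=O)N1C1CC1`. In this partner C3 and C8 are joined by the double bond of a five-membered ring; each of the two atoms stands next to a carbonyl group, and a cyclopropyl group sits on the ring nitrogen. The other end of the diene, C5, is a methylene end. The labelled reaction of the fluoro member is `F/[CH:1]=[CH:2]/[CH:9]=[CH2:5].O=C1N(C2CC2)C(=O)[CH:3]=[CH:8]1>>O=C1N(C2CC2)C(=O)[C@@H:3]2[C@H:1](F)[CH:2]=[CH:9][CH2:5][C@H:8]12`.

Two bonds form in the same step, C5-C8 and C1-C3. C9-C2 rises to a double bond, while C5-C9, C2-C1 and C8-C3 each drop to a single bond. The varied group therefore stands directly on an atom that gains a bond, and C5 lies three bonds away from that atom along the diene. In the drawn product, C1 is a ring carbon bonded to C3, with its fluoro or methyl group still attached, and a new six-membered ring shares the C8-C3 edge with the five-membered one.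

Three questions are open. What does exchanging methyl for fluoro on C1 do to the height of the barrier? Does the exchange show at the transition state, in the bond at C1 or in the bond at C5? And where does the step end in each member?

For the energies that answer these questions, the level is ωB97M-V/def2-TZVP//B3LYP-D3(BJ)/def2-SVP in the gas phase and the energies are given in electronic energy, unless something else is named; a barrier is counted from the separated molecules. Going from the methyl member to the fluoro member raises the barrier in electronic energy above the separated molecules at ωB97M-V/def2-TZVP//B3LYP-D3(BJ)/def2-SVP in the gas phase by 2.1 kcal/mol, from 10.4 kcal/mol to 12.5 kcal/mol.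

The optimised transition state of each member has the reacting atoms in a ring of six atoms, in the endo arrangement. The bond to ask about is C1-C3, formed at the atom that carries the change; then comes C5-C8 at the methylene end. How far has each come, and how evenly do the two change? For these measures, the bond orders are of Wiberg's kind, in the IAO basis, at B3LYP-D3(BJ)/def2-SVP. The two members are about the same in the mean share of their change in bond order that the two forming bonds have made, the share of its change in bond order that C5-C8 has made, the share of its change in bond order that C1-C3 has made and the synchronicity, all at the transition state.

Where on the path does the saddle point stand? The transition state is early in both members.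

At the far end of the path stand the two products, `O=C1[C@@H]2[C@H](F)C=CC[C@@H]2C(=O)N1C1CC1` and `C[C@@H]1C=CC[C@@H]2C(=O)N(C3CC3)C(=O)[C@H]12`. The reaction energy in electronic energy between the separate, relaxed molecules of the two sides at ωB97M-V/def2-TZVP//B3LYP-D3(BJ)/def2-SVP in the gas phase for the methyl member, -48.4 kcal/mol, and that for the fluoro member, -49.3 kcal/mol, are about the same.

The two barriers can also be set side by side once more: the barrier in electronic energy above the separated molecules at B3LYP-D3(BJ)/def2-SVP in the gas phase for the fluoro member, 5.6 kcal/mol, is higher than that for the methyl member, 3.4 kcal/mol.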